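`COC(OC)[C:6]1=[CH:7][CH:4]=[CH:2][C@@H:5]1[B:8](C)C>>COC(OC)[C:6]1([B:8](C)C)[CH:7]=[CH:4][CH:2]=[CH:5]1`

`C[B:8](C)[C@@H:5]1[CH:2]=[CH:4][CH:7]=[C:6]1c1ccc(F)cc1>>C[B:8](C)[C:6]1(c2ccc(F)cc2)[CH:5]=[CH:2][CH:4]=[CH:7]1`

The two reactions shown share their class: either one, taken from left to right as drawn, is a [1,5]-sigmatropic shift of a boryl group around a cyclopentadiene ring.

Both the dimethoxymethyl member and the 4-fluorophenyl member have a cyclopentadiene ring of five carbon atoms and a boron atom bearing two methyl groups, on each side of the arrow. On the left-hand side of each reaction, the boron atom B8 is bonded to C5, the saturated ring carbon, which also bears a hydrogen. C6, the neighbouring ring carbon, is unsaturated and bears the group that varies. On the right-hand side, C6 is the saturated ring carbon and bears both B8 and the varied group, while C5 is unsaturated and keeps its hydrogen. The right-hand side thus has the new bond B8-C6, and B8-C5 is lost. In the ring, C5-C2 and C7-C4 each rise to a double bond, and C6-C7 and C4-C2 each drop to a single bond.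

The one group changed from member to member is the substituent on C6. In the dimethoxymethyl member, it is a carbon bearing two methoxy groups and a hydrogen; in the 4-fluorophenyl member, it is a benzene ring with fluorine para to the point of attachment. On the left-hand side, this group sits on an atom whose bonds change, next to C5, which holds B8. On the right-hand side, it sits on that same atom C6, directly beside B8.

A difference of 1.0 kcal/mol or less is too close to call; above that, the lower reaction energy is the more negative or less positive one; structures are not part of the comparison: reactants and products are those optimised at B3LYP-D3(BJ)/def2-SVP for both levels; the reaction energies compared are electronic ones, for the gas phase; a reaction energy is, for both members, the difference between the reactant and the product, each at its lowest located minimum, left-hand side subtracted from right-hand side.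

The dimethoxymethyl member's reaction energy at B3LYP-D3(BJ)/def2-SVP amounts to 4.1 kcal/mol, the 4-fluorophenyl member's to 8.1 kcal/mol; the dimethoxymethyl member's reaction energy is the lower of the two, by 4.0 kcal/mol.

For the reaction energy at B3LYP-D3(BJ)/def2-TZVP the calculation returns 4.2 kcal/mol for the dimethoxymethyl member and 8.0 kcal/mol for the 4-fluorophenyl member; the dimethoxymethyl member's reaction energy is the lower of the two, by 3.8 kcal/mol.

The 4-fluorophenyl member's reaction energy less the dimethoxymethyl member's equals the energy of an exchange on paper, in which the 4-fluorophenyl member's reaction runs forwards and the dimethoxymethyl member's backwards.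

Between B3LYP-D3(BJ)/def2-SVP and B3LYP-D3(BJ)/def2-TZVP the shifts in reaction energy are +0.1 kcal/mol for the dimethoxymethyl member, -0.1 kcal/mol for the 4-fluorophenyl member; that takes the difference from +4.0 kcal/mol to +3.8 kcal/mol: a change of 0.2 kcal/mol.

The count for this class covers 71 pairs built from 53 reactions: signs aside, the median is 0.3 kcal/mol for a reaction energy's shift and 0.2 kcal/mol for a difference's change, and 0.6 kcal/mol bounds the change in eight pairs out of ten; for the 49 pairs that can be ranked at B3LYP-D3(BJ)/def2-SVP, the ranking at B3LYP-D3(BJ)/def2-TZVP is the same in 46, reversed in none and too close to call in 3; this pair is part of that count.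

Given a further pair from this class, the difference at B3LYP-D3(BJ)/def2-SVP is kept as the estimate at B3LYP-D3(BJ)/def2-TZVP, with 0.6 kcal/mol either way covering eight cases out of ten; the ranking is kept in 46 of 49 ranked pairs; one reaction energy alone shifts by 0.3 kcal/mol in the median, more than the 0.2 kcal/mol of a difference but short of double; whether either level is right in itself, these counts do not say.

This pair: a change of 0.2 kcal/mol in the difference, within the 0.6 kcal/mol that covers eight pairs in ten; the dimethoxymethyl member stays the lower member, at B3LYP-D3(BJ)/def2-SVP and at B3LYP-D3(BJ)/def2-TZVP.

How often such an estimate holds was counted on some computed cases of the class; for further cases it may hold less often.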